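What could the forecaster see? It saw the drawn structures, the bonds that change, the level and the medium. It saw no number of the calculation. I begin where it began, with the reaction as drawn: `n1c(N2CCN(CC2)c2ccnc3cc(Cl)ccc23)cc(C)n[c:6]1[Cl:4].c1c[c:2](ccc1)[O-:7]>>c12c(cc(cc2)Cl)nccc1N1CCN(c2cc(C)n[c:6](n2)[O:7][c:2]2ccccc2)CC1.[Cl-:4]`.

The step is an attack of an anion at an aromatic carbon that bears a halogen.

I read the labels. C6 bears Cl4, and C6 stands between the two nitrogens of the ring that carries the methyl group. O7 is the negatively charged oxygen of the phenoxide, bonded to C2. In the product O7 is bonded to both C6 and C2, and Cl4 is a chloride ion. So C6-O7 forms and C6-Cl4 breaks. The second chlorine, on the fused ring system, is the same on both sides.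

Now the forecaster's reasoning, as I can retell it. The forecaster reasoned that the two flanking nitrogens would activate C6 by taking up the negative charge. It thought that the amino group and the methyl group would donate electron density through the ring. The forecaster concluded that this ring would be less electrophilic than the parent ring. It judged phenoxide to be a delocalised and fairly weak nucleophile for a bare anion. It reasoned that the anion's contacts with the substrate's carbon-hydrogen bonds would be partly given up at the transition state. The forecaster argued from these points against a vanishing barrier, and it put a figure on the free energy barrier.

The forecaster expected the addition to be the demanding part. It reasoned that the new carbon-oxygen bond should be substantially formed at the transition state. It expected the carbon-chlorine bond to be stretched only moderately, and it pictured chloride departure going with the build-up of ring charge. It put a length on each bond.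

I turn to the calculation. Both geometries and energies come from the neural network potential OrbMol v2. Gas-phase free energy (Grimme's treatment of low modes, at 298 K and 1 atm) is meant, measured from the complex of the two partners, unless said otherwise.

How high is the step? The computation returns a barrier of 19.8 kcal/mol. The blind guess of 16.0 kcal/mol for the barrier ended up 3.8 kcal/mol too low. The step as drawn comes with a -23.5 kcal/mol reaction energy from start to end of the path, with the products still together as one complex. The barrier comes from one initial conformer.

Now the bonds and the charge. GFN2-xTB supplied the Wiberg bond orders and the charges. I take the charge at once: the substrate has taken up charge at the transition state, and the phenoxide has given up charge at the saddle point.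

On to C6-O7. The product shows C6-O7 measuring 1.35 Å at the path's product end. The transition state has C6-O7 measuring 1.82 Å in the transition state. The forecast of 1.90 Å for C6-O7 proved 0.08 Å too long. The same picture gives a bond order of 0.45 for C6-O7. O7 carries a second bond, and I note a bond order of 1.21 for C2-O7.

I turn to C6-Cl4 and commit to its bond order: a bond order of 0.88 for C6-Cl4. In the reactant I find a C6-Cl4 length of 1.76 Å at the reactant end of the path. The saddle point has C6-Cl4 of length 1.79 Å at the transition state. The forecast of 2.03 Å for C6-Cl4 turned out 0.24 Å too long. The potential aims to copy ωB97M-V/def2-TZVPD. A fit to DFT on related steps lowered the energy of the saddle point by three tenths of a kcal/mol.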